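Student: Which bonds have to be made and broken in `[H]/[N:4]=[C:8](\CCN)[O:5][CH3:2]>>NCC[C:8]([NH:4][CH3:2])=[O:5]`?

Tutor: C2-N4 has to be made and C2-O5 has to be broken. A class here gathers steps in which the same bonds change; in this step a carbon-nitrogen bond forms, a carbon-oxygen bond breaks, a carbon-oxygen single bond becomes a double bond and a carbon-nitrogen double bond becomes a single bond; its fellow members are steps that start from one molecule, from two public data sets, recomputed here. The sorting looks at the changing bonds and at which of them share an atom, at nothing beyond in the molecule; the members hold up to 9 non-hydrogen atoms. Now to the drawing itself. The reactant is an open-chain methyl imidate, neutral, with no formal charge on any atom. Its central carbon, C8, bears no hydrogen and has three partners: N4 through a double bond, O5 through a single bond, and a chain of two methylene groups that ends in a primary amino group. N4 bears one hydrogen beside its double bond to C8. O5 links C8 to C2, and C2 is the carbon of a methyl group with its three hydrogens. The atoms C2, O5, C8 and N4 thus make a chain in that order, with C2 and N4 at its two ends. One molecule goes in and one comes out, and the two are isomers. At the saddle point the reacting atoms form a ring of four atoms. C8-O5 rises to a double bond and N4-C8 drops to a single bond. The product is a secondary amide: O5 is now the carbonyl oxygen on C8, and N4 bears the methyl carbon C2, one hydrogen and C8. The geometries come from B3LYP-D3(BJ)/def2-SVP; the barriers, electronic energies in the gas phase, count from the minimum at the reactant end of the path. The barrier of this step: 56.3 kcal/mol at B3LYP/def2-SVP; 55.8 kcal/mol at B3LYP-D3(BJ)/def2-SVP; the move, -0.5 kcal/mol. The class's own record, 50 steps computed alike: a median move of -0.5 kcal/mol, eight of ten from -1.0 kcal/mol to -0.1 kcal/mol: this step lies inside that span. In the median the class hardly moves, by -0.5 kcal/mol: what matters is the allowance; for a next step computed alike expect the barrier at B3LYP-D3(BJ)/def2-SVP within 0.5 kcal/mol of its barrier at B3LYP/def2-SVP plus the class's median: eight of ten or more of the counted steps lay inside. If nothing is added, this step's barrier at B3LYP/def2-SVP is 0.5 kcal/mol off the one at B3LYP-D3(BJ)/def2-SVP; adding the median gives 55.8 kcal/mol and leaves 0.0 kcal/mol: within the allowance. The 50 steps counted include this step.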